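Start with the groups on the reacting atoms in `C[C:3](=O)[O:2][C:6](=O)[OH:1]>>C[C:3](=O)[OH:1].O=[C:6]=[O:2]`: C3 carries a methyl group and a carbonyl oxygen, and C6 carries a carbonyl oxygen and the hydroxyl group whose oxygen is O1. Its class: steps of two public data sets, computed anew, in which bonds between the same elements form, break and change their order in the same pattern.

The left side is one molecule: an acetyl group and a hydroxycarbonyl group joined through the bridging oxygen O2, which has a single bond to C3 and a single bond to C6. C3 and C6 are both carbonyl carbons, and O2 is the link between them. The right side is two molecules, acetic acid and carbon dioxide. Neither side carries a formal charge. The hydrogen sits on O1 on both sides of the arrow, and no bond to hydrogen changes.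

In this step the hydroxyl group moves from one carbonyl carbon to the other. C6-O1 breaks and C3-O1 forms. C3-O2 breaks as well, and with that the link between the two carbons is gone. C6-O2 rises to a double bond. At the saddle point the reacting atoms C3, O2, C6 and O1 form a ring of four atoms. What is new on the right is the bond from C3 to the hydroxyl oxygen, which gives the acid, and the second double bond at C6, which now bears two oxygens and nothing else.

Geometries from B3LYP-D3(BJ)/def2-SVP; on them electronic energies in the gas phase, barriers from the minimum at the reactant end of the path. Between B3LYP/def2-SVP and B3LYP-D3(BJ)/def2-SVP this step's barrier moves by -0.9 kcal/mol: from 37.6 kcal/mol to 36.7 kcal/mol. The class's own record, 112 steps computed alike: a median move of -0.7 kcal/mol, eight of ten from -1.5 kcal/mol to -0.1 kcal/mol: this step lies inside that span. What to allow for on a next step of this class computed alike: 0.8 kcal/mol around the barrier at B3LYP/def2-SVP with the class's median added, as in eight of ten or more of these steps. For this step too the sum came within the allowance: 36.9 kcal/mol, 0.2 kcal/mol from its barrier at B3LYP-D3(BJ)/def2-SVP; with nothing added the two barriers lie 0.9 kcal/mol apart; this step is one of the 112 steps counted.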